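In `CC(C)O[CH2:1][CH2:6][Se@:2](C)=[O:5]>>CC(C)O[CH:1]=[CH2:6].C[Se:2][OH:5]`, the bonds to be made and broken are these: O5-H1 forms, while H1-C1 and C6-Se2 break. The step drawn here, read from left to right, is a selenoxide syn elimination. The reactant `CC(C)O[CH2:1][CH2:6][Se@:2](C)=[O:5]` is one neutral molecule, and no second reactant takes part. Its selenium atom Se2 is drawn with a stereo mark and carries three groups: a methyl group, the oxygen O5 through a double bond, and the methylene carbon C6. C6 links Se2 to C1, and these two carbons form a two-carbon chain between the selenium atom and an ether oxygen. C1 bears that ether oxygen, which in turn bears an isopropyl group, and C1 also carries two hydrogens, of which H1 is the one that moves. C6 carries two hydrogens of its own, and neither is among the reacting atoms. In the reactant, O5 is bonded to Se2 alone and lies three bonds from C1 along the path through Se2 and C6. The isopropyl group and the methyl group on Se2 are untouched by any bond change as drawn. The drawn step gives two neutral products from the one reactant. C1-C6 rises to a double bond, and `[CH2:6]=[CH:1]OC(C)C` is an enol ether with the isopropoxy group on C1 and a methylene end at C6. In `C[Se:2][OH:5]`, Se2 keeps its methyl group and is joined to O5 by a single bond, and O5 now bears the former H1.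

Both barriers are electronic energies in the gas phase, counted from the reactant at its lowest located minimum, on geometries from B3LYP-D3(BJ)/def2-SVP. Between M06-2X/def2-TZVP and ωB97M-V/def2-TZVP this step's barrier moves by +0.7 kcal/mol: from 31.4 kcal/mol to 32.1 kcal/mol. Of its class 57 steps are computed alike: for them that move has a median of +0.8 kcal/mol, and eight of ten lie between +0.4 kcal/mol and +1.1 kcal/mol: this step lies inside that span. A next step of this class computed alike: its barrier at M06-2X/def2-TZVP plus the class's median, give or take 0.4 kcal/mol, is what to expect at ωB97M-V/def2-TZVP: it held in eight of ten or more of these steps. For this step the sum is 32.2 kcal/mol and the barrier at ωB97M-V/def2-TZVP 32.1 kcal/mol: 0.1 kcal/mol apart, within the allowance; with nothing added the two barriers lie 0.7 kcal/mol apart; this step is one of the 57 steps counted.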